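In `CC(C)[C:5]1=[CH:3][CH2:9][C:2](=[O:1])[C@H:7]1C` an isopropyl group sits on C5, a methyl group sits on C7, and C2 carries the carbonyl oxygen O1 between C7 and C9. The ring as drawn has five members. The step as drawn is `CC(C)[C:5]1=[CH:3][CH2:9][C:2](=[O:1])[C@H:7]1C>>CC(C)/[C:5]([CH:3]=[CH2:9])=[CH:7]/C.[C-:2]#[O+:1]`. The step drawn here, read from left to right, is a cheletropic loss of carbon monoxide from a cyclic ketone to a diene. C9-C2 and C7-C2 break, C9-C3 and C5-C7 rise to a double bond, C3-C5 drops to a single bond, and C2 and O1 leave as carbon monoxide.

The forecaster expected this barrier to stand above those of steps that simply reorganise bonds within a ring because two carbon-carbon single bonds would have to stretch before the new pi system had formed. The forecaster reasoned that the two lost single bonds would be only partly repaid by the new pi bond, the conjugation of the diene and the carbon-oxygen triple bond. The forecaster concluded that the products would lie above the reactant.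

The next question is how high the saddle point stands, and the answer depends on how the count is made. Throughout, energies are given in electronic energy at ωB97M-V/def2-TZVP//B3LYP-D3(BJ)/def2-SVP in the gas phase, unless something else is named, and a barrier is counted from the reactant at its lowest located minimum. On that footing the calculation arrives at a 60.7 kcal/mol barrier in electronic energy above the reactant at its lowest located minimum at ωB97M-V/def2-TZVP//B3LYP-D3(BJ)/def2-SVP in the gas phase. The blind forecast of 48.0 kcal/mol for the barrier in electronic energy above the reactant at its lowest located minimum at ωB97M-V/def2-TZVP//B3LYP-D3(BJ)/def2-SVP in the gas phase lies 12.7 kcal/mol under the calculated value.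

The path through the saddle point ends on the reactant side in a minimum of its own, and that minimum is a second starting point. From that minimum, the calculation has a 59.4 kcal/mol barrier in electronic energy above the minimum at the reactant end of the path at ωB97M-V/def2-TZVP//B3LYP-D3(BJ)/def2-SVP in the gas phase.

The same geometries can also be carried to other levels. On the geometries optimised at B3LYP-D3(BJ)/def2-SVP, the saddle point's and those of the minima on both sides, the barrier in electronic energy above the reactant at its lowest located minimum in the gas phase comes to 57.3 kcal/mol at B3LYP-D3(BJ)/def2-SVP, 58.4 kcal/mol at M06-2X/6-311+G(d,p), 64.8 kcal/mol at PBE0-D3(BJ)/def2-SVP, 66.5 kcal/mol at ωB97X-D/def2-SVP and 60.7 kcal/mol at ωB97M-V/def2-TZVP. The shifts against the level of the geometries come next. Set against B3LYP-D3(BJ)/def2-SVP, M06-2X/6-311+G(d,p)//B3LYP-D3(BJ)/def2-SVP raises the barrier, counted from the reactant at its lowest located minimum, by 1.1 kcal/mol, both in electronic energy in the gas phase. In the same comparison, set against B3LYP-D3(BJ)/def2-SVP, PBE0-D3(BJ)/def2-SVP//B3LYP-D3(BJ)/def2-SVP raises the barrier, counted from the reactant at its lowest located minimum, by 7.5 kcal/mol, both in electronic energy in the gas phase. Likewise, set against B3LYP-D3(BJ)/def2-SVP, ωB97X-D/def2-SVP//B3LYP-D3(BJ)/def2-SVP raises the barrier, counted from the reactant at its lowest located minimum, by 9.2 kcal/mol, both in electronic energy in the gas phase.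

Solvent enters last, through two continuum models for each of two solvents. Going from the gas phase to a conductor-like polarizable continuum model of toluene at B3LYP-D3(BJ)/def2-SVP, in electronic energy, raises the barrier, counted from the reactant at its lowest located minimum, by 1.1 kcal/mol. With the other model of that solvent, going from the gas phase to the SMD (solvation model based on density) continuum model of toluene at B3LYP-D3(BJ)/def2-SVP, in electronic energy, raises the barrier, counted from the reactant at its lowest located minimum, by 2.5 kcal/mol. For the second solvent, going from the gas phase to a conductor-like polarizable continuum model of acetonitrile at B3LYP-D3(BJ)/def2-SVP, in electronic energy, raises the barrier, counted from the reactant at its lowest located minimum, by 2.0 kcal/mol. With its other model, going from the gas phase to the SMD (solvation model based on density) continuum model of acetonitrile at B3LYP-D3(BJ)/def2-SVP, in electronic energy, raises the barrier, counted from the reactant at its lowest located minimum, by 3.3 kcal/mol.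

That leaves the place where the step leads. The step ends with a reaction energy in electronic energy between the minima at the two ends of the path at ωB97M-V/def2-TZVP//B3LYP-D3(BJ)/def2-SVP in the gas phase that comes to 25.3 kcal/mol. The calculation also holds a reaction energy in electronic energy between the minima at the two ends of the path at B3LYP-D3(BJ)/def2-SVP in the gas phase that comes to 29.1 kcal/mol. The last count is a reaction energy in electronic energy between the separate, relaxed molecules of the two sides at ωB97M-V/def2-TZVP//B3LYP-D3(BJ)/def2-SVP in the gas phase that comes to 27.8 kcal/mol. The blind forecast of 4.0 kcal/mol for the reaction energy in electronic energy between the separate, relaxed molecules of the two sides at ωB97M-V/def2-TZVP//B3LYP-D3(BJ)/def2-SVP in the gas phase lies 23.8 kcal/mol under the calculated value.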